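Note to self, start at the drawing: in `C[O:6][CH2:5]C`, ethyl methyl ether, O6 carries a methyl group and C5, the methylene carbon of the ethyl group; in `[H]/[N:4]=[CH:3]/C(C)C`, an imine, C3 carries one hydrogen and an isopropyl group, and N4 carries one hydrogen. The product side is `CC(C)[CH:3]([NH:4][CH2:5]C)[O:6]C`. In this step a carbon-nitrogen bond forms, a carbon-oxygen bond forms, a carbon-oxygen bond breaks and a carbon-nitrogen double bond becomes a single bond; the steps of its class, steps that start from two molecules, taken from a public data set and computed anew, all share this pattern of bonds between the same elements. Of a structure only the changing bonds, and which of them have an atom in common, decide on membership; 10 non-hydrogen atoms is the largest member's size.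

Two molecules enter and one leaves: the ether is cut apart and both of its fragments end up on the imine. C5-O6 breaks, and that is the bond between the ethyl group and the oxygen. N4-C5 forms, joining the ethyl group to the imine nitrogen. C3-O6 forms, joining the methoxy group to the imine carbon. C3-N4 drops to a single bond. The reacting atoms are C3, N4, C5 and O6, and at the saddle point they form a ring of four atoms. New in the product: N4 is now an amine nitrogen bearing one hydrogen, the ethyl group and C3, and C3 is now a saturated carbon bearing one hydrogen, the isopropyl group, N4 and the methoxy group, with nitrogen and oxygen on the same carbon.

The two barriers are taken from the separated molecules; one level serves throughout, B3LYP-D3(BJ)/def2-SVP, for geometries and harmonic frequencies too; free energies are for ideal gases at 1 atm each, 298.15 K; in this class two molecules meet at the saddle point. To reach a free energy of activation the electronic barrier is corrected for zero-point energy, for thermal enthalpy and, through minus the temperature times its change, for entropy. This step's barrier is 69.1 kcal/mol in electronic energy and 81.4 kcal/mol in free energy: a correction of +12.3 kcal/mol. +13.1 kcal/mol is the entropy term by itself: where two molecules moved and turned freely, one unit does so at the saddle point, and the rest has become vibration. 65 steps of the class are counted: their median correction is +12.3 kcal/mol, and four of five run from +10.7 kcal/mol to +14.0 kcal/mol; this step's correction lies inside that range. With only the electronic barrier of a further step in hand: add 12.3 kcal/mol, keep 1.7 kcal/mol as margin; at least four of five counted steps lay inside. Here: 69.1 kcal/mol plus 12.3 kcal/mol makes 81.4 kcal/mol, against 81.4 kcal/mol computed: 0.0 kcal/mol apart, inside the margin.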